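`C[C@:9]1(c2ccc(Br)cc2)[CH:6]=[CH:4][CH2:5][S:7]1(=O)=O`

Two groups sit on C9 of the reactant in `C[C@:9]1(c2ccc(Br)cc2)[CH:6]=[CH:4][CH2:5][S:7]1(=O)=O>>C/[C:9](c1ccc(Br)cc1)=[CH:6]\[CH:4]=[CH2:5].O=[S:7]=O`: a methyl group and a para-bromophenyl group. The remaining two bonds of C9 run to S7 and to C6. S7 carries two doubly bonded oxygens, and its carbon neighbours are C9 and C5. C5 is a methylene carbon. C6 and C4 each bear one hydrogen and share the one carbon-carbon double bond of the sulfur-containing ring.

The step drawn here, read from left to right, is a cheletropic loss of sulfur dioxide from a 3-sulfolene to a diene.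

How large is that ring, and what does C9 look like within it? S7, C9, C6, C4 and C5 close a ring of five atoms, with sulfur between the two end carbons of the four-carbon chain. C9 bears four different groups and is a stereocentre as drawn.

Which bonds are lost? Two bonds break: C9-S7 and C5-S7. These are the only two bonds between S7 and carbon, so sulfur departs with its two oxygens and no carbon, as sulfur dioxide, `O=S=O`.

What is new in the carbon chain of the diene `[CH2:5]=[CH:4]/[CH:6]=[C:9](\C)c1ccc(Br)cc1`? C9-C6 rises to a double bond, C4-C5 rises to a double bond, and C6-C4 drops to a single bond. C9 now has three neighbours, none of them sulfur, and is no longer a stereocentre. C5 is now a terminal methylene carbon. As drawn, the methyl group and C4 stand on the same side of the new double bond at C9-C6, with the para-bromophenyl group on the other side.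

Electronic energies in the gas phase, barriers from the reactant at its lowest located minimum; both levels on geometries from B3LYP-D3(BJ)/def2-SVP. From B3LYP-D3(BJ)/def2-SVP to ωB97M-V/def2-TZVP this step's barrier goes from 17.7 kcal/mol to 32.4 kcal/mol: by +14.7 kcal/mol. Its class, 477 steps computed alike, has a median of +14.2 kcal/mol for that change, with eight of ten from +13.2 kcal/mol to +15.4 kcal/mol: this step lies inside that span. Add the class's median to a barrier at B3LYP-D3(BJ)/def2-SVP: in eight of ten or more of these steps the sum lay within 1.2 kcal/mol of the barrier at ωB97M-V/def2-TZVP; on a next step of the class allow for as much. For this step the sum is 31.9 kcal/mol and the barrier at ωB97M-V/def2-TZVP 32.4 kcal/mol: 0.5 kcal/mol apart, within the allowance.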